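`C[N:5]1[C:7](=[O:1])[C:3](=O)[C:8](Cl)=[C:9]1c1c(F)c(F)c(F)c(F)c1F>>C/[N:5]=[C:9](\c1c(F)c(F)c(F)c(F)c1F)[C:8](Cl)=[C:3]=O.[C-:7]#[O+:1]`

`C[N:5]1[C:7](=[O:1])[C:3](=O)[C:8](Cl)=[C:9]1c1ccc(Br)cc1>>C/[N:5]=[C:9](\c1ccc(Br)cc1)[C:8](Cl)=[C:3]=O.[C-:7]#[O+:1]`

As drawn, from left to right, either reaction is a loss of carbon monoxide from a pyrrole-2,3-dione to an imidoylketene.

The single change between the two structures is the group on C9: a pentafluorophenyl group in the pentafluorophenyl member, whose ring carries fluorine on all five free carbons, and a 4-bromophenyl group in the 4-bromophenyl member, whose ring carries one bromine para to C9. Everything else is common to both reactants. Each has a five-membered ring of N5, C7, C3, C8 and C9. N5 bears a methyl group, C7 and C3 are adjacent carbonyl carbons, with O1 on C7, C8 bears chlorine, and C8 and C9 are joined by the ring's double bond. In both members N5-C7 breaks and C7-C3 breaks. These two cleavages open the ring and release C7 with O1 as carbon monoxide, in which C7-O1 is drawn as a triple bond. Among the atoms left behind, N5-C9 rises to a double bond, C8-C9 drops to a single bond and C3-C8 rises to a double bond. The changed group sits on C9, which keeps its three neighbours: N5, C8 and the attached carbon of the aryl ring. C9 is directly bonded to N5, the nitrogen of the breaking bond N5-C7. The remaining product is an open chain: a methyl imine at N5 and C9, joined through C8, which keeps its chlorine, to the ketene carbon C3 with its oxygen.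

Every barrier below is an electronic energy at B3LYP-D3(BJ)/def2-SVP; no lower barrier is named where the two lie within 1.0 kcal/mol; the zero of both barriers is the reactant at its lowest located minimum; the energies in both media rest on the geometries optimised in the gas phase. For the pentafluorophenyl member the barrier in the gas phase is 48.2 kcal/mol, for the 4-bromophenyl member it is 50.5 kcal/mol: the pentafluorophenyl member has the lower barrier, by 2.3 kcal/mol. The pentafluorophenyl member comes to a barrier of 53.1 kcal/mol in a conductor-like polarizable continuum model of acetonitrile, the 4-bromophenyl member to one of 55.9 kcal/mol: the pentafluorophenyl member has the lower barrier, by 2.8 kcal/mol. The pentafluorophenyl member's barrier moves by +4.9 kcal/mol from the gas phase to the conductor-like model of acetonitrile, the 4-bromophenyl member's by +5.4 kcal/mol; taken as the 4-bromophenyl member's barrier less the pentafluorophenyl member's, the gap is +2.3 kcal/mol in the gas phase and +2.8 kcal/mol in the conductor-like model of acetonitrile, a move of 0.5 kcal/mol. Across 202 counted pairs of 139 reactions in this class, 5.0 kcal/mol is the median size of a barrier's move and 0.7 kcal/mol that of a gap's; eight of ten gaps move by 1.6 kcal/mol or less; of the 139 pairs whose gap is called in the gas phase, the order in the conductor-like model of acetonitrile is the same in 125, the reverse in none and too close to call in 14; this pair is one of those counted. With a further pair of the class in view, the gap in the conductor-like model of acetonitrile is estimated as the gap in the gas phase, plus or minus 1.6 kcal/mol in eight cases of ten; a single barrier is another matter: its median move, 5.0 kcal/mol, is at least twice the gap's, 0.7 kcal/mol; what is counted is what the change of medium does to a pair's gap, not the error of the continuum model. Here the gap moves by 0.5 kcal/mol, which is within the allowance of 1.6 kcal/mol; and the order stands: the lower barrier is the pentafluorophenyl member's in the gas phase and in the conductor-like model of acetonitrile.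

How often such an estimate holds was counted on some computed cases of the class; for further cases it may hold less often.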